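Let us start with what is on the board: `Br[C:6]#[N+:2][O-:8].C[C:5](C1CC1)=[CH2:9]>>C[C@:5]1(C2CC2)[C:6](Br)=[N:2][O:8][CH2:9]1`. On the left, C6 carries a bromine atom and is bound to N2, and N2 is bound to O8. The formal charges are plus on N2 and minus on O8. In the second molecule, C5 carries a methyl group and a ring of three carbons, while C9 is a bare methylene end joined to C5 by the drawn double bond. On the right, the drawing joins C6 to C5 and O8 to C9, and two bonds form. C5-C9 drops to a single bond, and C6-N2 drops from a triple to a double bond. The bromine atom stays on C6, the methyl group and the ring of three carbons stay on C5, and the product holds a new ring of five atoms: C5, C6, N2, O8 and C9.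

The step drawn here, read from left to right, is a 1,3-dipolar cycloaddition of a nitrile oxide to an alkene.

So we have one saddle point to talk about, and our questions are about the number we attach to it. How high is it? How far does that number travel when we change the kind of energy? And how far when we keep the geometries and change the level?

Unless something else is named, barriers are counted from the separated molecules and given in electronic energy, in the gas phase, at ωB97M-V/def2-TZVP//B3LYP-D3(BJ)/def2-SVP. For this saddle point the calculation finds a barrier that comes to 12.5 kcal/mol above the separated molecules, in electronic energy at ωB97M-V/def2-TZVP//B3LYP-D3(BJ)/def2-SVP in the gas phase.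

Now we walk along the kinds of energy, one at a time, and write each result beneath the last. The first stop is a barrier that comes to 13.1 kcal/mol above the separated molecules, in electronic energy with zero-point energy at ωB97M-V/def2-TZVP//B3LYP-D3(BJ)/def2-SVP in the gas phase. The second stop is a barrier that comes to 12.3 kcal/mol above the separated molecules, in enthalpy at ωB97M-V/def2-TZVP//B3LYP-D3(BJ)/def2-SVP in the gas phase. Then we reach a barrier that comes to 25.1 kcal/mol above the separated molecules, in free energy (harmonic, 1 atm) at ωB97M-V/def2-TZVP//B3LYP-D3(BJ)/def2-SVP in the gas phase.

The low modes come next. In the treatment after Grimme, the entropy of each vibration lies between that of a harmonic oscillator and that of a free rotor, the softer the vibration the closer to the rotor, while zero-point energy and enthalpy stay harmonic. That treatment brings us to a barrier that comes to 25.2 kcal/mol above the separated molecules, in free energy (low modes after Grimme, 1 atm) at ωB97M-V/def2-TZVP//B3LYP-D3(BJ)/def2-SVP in the gas phase.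

Now we change the standard state, and the harmonic treatment stands at a barrier that comes to 23.2 kcal/mol above the separated molecules, in free energy (harmonic, 1 M) at ωB97M-V/def2-TZVP//B3LYP-D3(BJ)/def2-SVP in the gas phase. Beside it we write a barrier that comes to 23.3 kcal/mol above the separated molecules, in free energy (low modes after Grimme, 1 M) at ωB97M-V/def2-TZVP//B3LYP-D3(BJ)/def2-SVP in the gas phase.

Let us go back to electronic energy, hold the structures still and change the method alone. On the geometries optimised at B3LYP-D3(BJ)/def2-SVP, the saddle point's and those of the minima on both sides, the barrier in electronic energy above the separated molecules in the gas phase comes to 7.3 kcal/mol at B3LYP-D3(BJ)/def2-SVP, 9.2 kcal/mol at B3LYP-D3(BJ)/def2-TZVP, 15.8 kcal/mol at M06-2X/def2-TZVP, 12.2 kcal/mol at ωB97X-D/def2-SVP and 12.5 kcal/mol at ωB97M-V/def2-TZVP.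

We can also read these one by one against the level that produced the geometries. With B3LYP-D3(BJ)/def2-SVP as the reference, B3LYP-D3(BJ)/def2-TZVP//B3LYP-D3(BJ)/def2-SVP gives a barrier, counted from the separated molecules, that is 1.9 kcal/mol higher, in electronic energy in the gas phase. Next along the row, with B3LYP-D3(BJ)/def2-SVP as the reference, M06-2X/def2-TZVP//B3LYP-D3(BJ)/def2-SVP gives a barrier, counted from the separated molecules, that is 8.5 kcal/mol higher, in electronic energy in the gas phase. Then comes the last comparison on the board: with B3LYP-D3(BJ)/def2-SVP as the reference, ωB97X-D/def2-SVP//B3LYP-D3(BJ)/def2-SVP gives a barrier, counted from the separated molecules, that is 4.9 kcal/mol higher, in electronic energy in the gas phase.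

Where does the step lead? The path shows a -43.1 kcal/mol reaction energy between the minima at the two ends of the path, in electronic energy at B3LYP-D3(BJ)/def2-SVP in the gas phase. The same path carries a -52.3 kcal/mol reaction energy between the minima at the two ends of the path, in electronic energy at ωB97M-V/def2-TZVP//B3LYP-D3(BJ)/def2-SVP in the gas phase.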